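What stands on the reacting atoms of `CC(C)(C)O/[CH:6]=[CH:4]/[O:7][CH2:9][CH:3]=[CH2:5]`? C6 carries a tert-butoxy group and is doubly bonded to C4. C4 bears the ether oxygen O7, which is tied through the methylene C9 to the vinyl pair C3 and C5. To reach `CC(C)(C)O[C@H:6]([CH2:5][CH:3]=[CH2:9])[CH:4]=[O:7]`, C6-C5 forms and O7-C9 breaks. C4-O7 rises to a double bond and C9-C3 rises to a double bond. C6-C4 drops to a single bond and C3-C5 drops to a single bond. The reacting atoms form a ring of six atoms at the transition state, in the boat shape.

How high would one put the climb from the structures alone? The forecaster reasoned that the oxygen on the bond-forming carbon should ease the barrier against an unsubstituted case. It thought that the boat shape would cost something over a chair. The forecaster judged that the tert-butoxy group would add no large penalty of its own. For the reaction energy, the forecaster expected the new carbonyl group to pull the product below the reactant. It reasoned that two oxygens on one alkene should steady the reactant, so the release would be trimmed.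

Before any number, what does it refer to? The convention is this: barriers are counted from the reactant at its lowest located minimum; unless something else is named they are given in electronic energy, in the gas phase, at ωB97M-V/def2-TZVP//B3LYP-D3(BJ)/def2-SVP. For this boat-shaped saddle point the calculation finds a 34.9 kcal/mol barrier in electronic energy above the reactant at its lowest located minimum at ωB97M-V/def2-TZVP//B3LYP-D3(BJ)/def2-SVP in the gas phase. On the height, the blind forecast of 33.0 kcal/mol for the barrier in electronic energy above the reactant at its lowest located minimum at ωB97M-V/def2-TZVP//B3LYP-D3(BJ)/def2-SVP in the gas phase lies 1.9 kcal/mol under the calculated value and counts as a hit. The blind forecast of -17.0 kcal/mol for the reaction energy in electronic energy between the separate, relaxed molecules of the two sides at ωB97M-V/def2-TZVP//B3LYP-D3(BJ)/def2-SVP in the gas phase lies 3.0 kcal/mol over the calculated value.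

What does the kind of energy do to the figure? With vibrations at their lowest level counted, one has a 33.1 kcal/mol barrier in electronic energy with zero-point energy above the reactant at its lowest located minimum at ωB97M-V/def2-TZVP//B3LYP-D3(BJ)/def2-SVP in the gas phase. Next comes a 32.8 kcal/mol barrier in enthalpy above the reactant at its lowest located minimum at ωB97M-V/def2-TZVP//B3LYP-D3(BJ)/def2-SVP in the gas phase. The harmonic treatment yields a 34.3 kcal/mol barrier in free energy (harmonic, 1 atm) above the reactant at its lowest located minimum at ωB97M-V/def2-TZVP//B3LYP-D3(BJ)/def2-SVP in the gas phase. With the low modes handled otherwise, the result is a 33.8 kcal/mol barrier in free energy (low modes after Grimme, 1 atm) above the reactant at its lowest located minimum at ωB97M-V/def2-TZVP//B3LYP-D3(BJ)/def2-SVP in the gas phase. The standard state of a free energy for dissolved species fixes the concentration to which every species is referred, in place of a reference pressure. For this step with a single reactant, the change of standard state leaves a 34.3 kcal/mol barrier in free energy (harmonic, 1 M) above the reactant at its lowest located minimum at ωB97M-V/def2-TZVP//B3LYP-D3(BJ)/def2-SVP in the gas phase.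

What does the choice of level do on the same geometries? Side by side, keeping the structures of the saddle point and of the minima on both sides as B3LYP-D3(BJ)/def2-SVP gave them, the barrier in electronic energy above the reactant at its lowest located minimum in the gas phase is 27.1 kcal/mol at B3LYP-D3(BJ)/def2-SVP, 25.5 kcal/mol at B3LYP-D3(BJ)/6-31G(d), 36.0 kcal/mol at M06-2X/def2-TZVP, 31.1 kcal/mol at PBE0-D3(BJ)/def2-SVP and 34.9 kcal/mol at ωB97M-V/def2-TZVP. As to the individual shifts, set against B3LYP-D3(BJ)/def2-SVP, B3LYP-D3(BJ)/6-31G(d)//B3LYP-D3(BJ)/def2-SVP lowers the barrier, counted from the reactant at its lowest located minimum, by 1.6 kcal/mol, both in electronic energy in the gas phase. Further, set against B3LYP-D3(BJ)/def2-SVP, PBE0-D3(BJ)/def2-SVP//B3LYP-D3(BJ)/def2-SVP raises the barrier, counted from the reactant at its lowest located minimum, by 3.9 kcal/mol, both in electronic energy in the gas phase. Finally, set against B3LYP-D3(BJ)/def2-SVP, M06-2X/def2-TZVP//B3LYP-D3(BJ)/def2-SVP raises the barrier, counted from the reactant at its lowest located minimum, by 8.8 kcal/mol, both in electronic energy in the gas phase.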